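We start with the groups on the reacting atoms in this drawing: `CC(=O)[N-:8][N+:1](C)=[CH2:4].COC(=O)C[C:6]#[CH:9]>>COC(=O)C[C:6]1=[CH:9][CH2:4][N:1](C)[N:8]1C(C)=O`. Partner A is `[CH2:4]=[N+:1](C)[N-:8]C(C)=O`, which bears N1, C4 and N8, and partner B is `[CH:9]#[C:6]CC(=O)OC`, which bears C6 and C9. N8 bears an acetyl group and a formal negative charge. N1 bears a methyl group and a formal positive charge, and it is double-bonded to the methylene end C4. In partner B, C9 is the terminal alkyne carbon and holds a hydrogen. C6 is the internal alkyne carbon and bears a methylene that carries the methyl ester group.

As drawn, from left to right, this step is a 1,3-dipolar cycloaddition of an azomethine imine to an alkyne.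

We need two new bonds, C4-C9 and N8-C6. C4-N1 drops to a single bond, and C9-C6 goes from a triple to a double bond. The product holds a five-membered ring.

The forecaster reasoned that the acetyl group on N8 would temper its nucleophilicity. The forecaster judged the ester on its methylene at most a weak activator of the alkyne. It also reasoned that the linear alkyne would have to bend. The forecaster concluded that these features would raise the barrier.

The forecaster expected C4-C9 to be further along than N8-C6 at the transition state. It reasoned that a carbon-carbon contact would usually be more advanced than one from carbon to the stabilised nitrogen. It pictured C9 as the accessible alkyne end and C4 as the most electrophilic end of partner A. The forecaster thought that the acetyl group beside N8 and the ester-bearing methylene on C6 would hold N8-C6 back. The forecaster guessed a shorter distance for the carbon-carbon contact than for the nitrogen-carbon one.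

Now we turn to the saddle point. The optimised structure has C4-C9 at 2.10 Å and N8-C6 at 2.44 Å at the transition state. The forecast of 2.20 Å for C4-C9 turned out 0.10 Å too long, which counts as a hit. The forecast of 2.45 Å for N8-C6 turned out 0.01 Å too long, which counts as a hit.

Next come the bond orders, and the charges are IAO charges and the bond orders are of Wiberg's kind, in the IAO basis, at B3LYP-D3(BJ)/def2-SVP. We read a bond order of 0.38 for C4-C9 at the transition state and a bond order of 0.21 for N8-C6. C4-C9 has covered 37% of the way to its product bond order, and N8-C6 has covered 20% of the way to its product bond order. At the saddle point the old multiple bonds show a bond order of 1.40 for C4-N1 and a bond order of 2.50 for C9-C6. Along the path C4-C9 changes before N8-C6. The blind forecast that C4-C9 would be further along than N8-C6 at the transition state holds: at the transition state, N8-C6 is less advanced than C4-C9. On average the two forming bonds stand at 29% of their change in bond order at the transition state. The saddle point is early, and the path has a single stage.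

Which partner gives electrons? The gap from the HOMO of partner B to the LUMO of partner A at B3LYP-D3(BJ)/def2-SVP, 5.7 eV, is smaller than the gap from the HOMO of partner A to the LUMO of partner B at B3LYP-D3(BJ)/def2-SVP, 6.1 eV. Across the two partners we find a net charge of -0.01 e on partner A at the transition state and a net charge of 0.01 e on partner B at the transition state.

Now the climb. The setting, unless another is named: electronic energy with zero-point energy, ωB97M-V/def2-TZVP//B3LYP-D3(BJ)/def2-SVP, the gas phase, with a barrier measured from the separated molecules. The calculation arrives at a barrier that comes to 13.2 kcal/mol in electronic energy with zero-point energy above the separated molecules at ωB97M-V/def2-TZVP//B3LYP-D3(BJ)/def2-SVP in the gas phase. The blind forecast of 17.0 kcal/mol for the barrier in electronic energy with zero-point energy above the separated molecules at ωB97M-V/def2-TZVP//B3LYP-D3(BJ)/def2-SVP in the gas phase turned out 3.8 kcal/mol too high.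

And where does the step end? The path closes with a -61.8 kcal/mol reaction energy in electronic energy with zero-point energy between the separate, relaxed molecules of the two sides at ωB97M-V/def2-TZVP//B3LYP-D3(BJ)/def2-SVP in the gas phase.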